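Student: How does the open chain in `C=C/C=C\C(=C)c1ccccn1` close to a ring, and how high is the hill on the way?

Tutor: Let us begin with what the drawing shows. The labelled reactant is `c1ccc([C:6](/[CH:9]=[CH:2]\[CH:4]=[CH2:8])=[CH2:3])nc1`. The chain runs from the methylene end C3 through C6, C9, C2 and C4 to the other methylene end C8. C6 carries the pyridyl ring, attached through the ring carbon next to nitrogen. C3 and C8 bear only hydrogens. The middle double bond, C2-C9, is drawn cis, so the two arms of the chain lie on the same side of it. In the product `c1ccc([C:6]2=[CH:9][CH:2]=[CH:4][CH2:8][CH2:3]2)nc1` the two methylene carbons are joined, and a six-membered carbon ring results.

Now the bonds. C8-C3 forms. C8-C4 drops to a single bond, and C6-C3 drops to a single bond as well. C2-C9 drops to a single bond. C4-C2 rises to a double bond, and C9-C6 rises to a double bond.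

What would one expect from the structures alone? The forecaster reasoned that six pi electrons would reorganise at once around the loop, and it reasoned that the path would therefore show no intermediate and no hidden shoulder. The forecaster judged that the pyridyl group on an inner carbon would stay conjugated throughout, so that it should shift the barrier only slightly from that of the parent closure. The forecaster assumed a step that gives off some energy, and it expected the saddle point to sit in the middle with the new bond partly made.

Two conventions come next. On energies, barriers are counted from the minimum at the reactant end of the path; unless something else is named they are given in electronic energy, in the gas phase, at B3LYP-D3(BJ)/def2-SVP. On bonding, the bond orders are of Wiberg's kind, in the IAO basis.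

Now walk along the path and keep your eye on the gap between the two methylene carbons. On the way up, 25% into the stretch of the path in which the bonds change, the electronic energy at B3LYP-D3(BJ)/def2-SVP in the gas phase stands at 12.7 kcal/mol above the minimum at the reactant end of the path; C8-C3 is 2.57 Å long (bond order 0.14). Where is the top? In the calculation, the transition state lies at 49% of the stretch of the path in which the bonds change. The summit corresponds to a barrier in electronic energy above the minimum at the reactant end of the path at B3LYP-D3(BJ)/def2-SVP in the gas phase that comes to 17.9 kcal/mol. A single-point energy on the same geometry yields a barrier in electronic energy above the minimum at the reactant end of the path at ωB97M-V/def2-TZVP//B3LYP-D3(BJ)/def2-SVP in the gas phase that comes to 22.7 kcal/mol.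

Beyond the summit, look at the same pair of atoms again. There, 75% into the stretch of the path in which the bonds change, the electronic energy at B3LYP-D3(BJ)/def2-SVP in the gas phase stands at 7.5 kcal/mol above the minimum at the reactant end of the path; C8-C3 is 1.96 Å long (bond order 0.81).

What became of the forecast? On the height of the hill, the blind forecast of 28.0 kcal/mol for the barrier in electronic energy above the minimum at the reactant end of the path at B3LYP-D3(BJ)/def2-SVP in the gas phase lies 10.1 kcal/mol over the calculated value. The blind forecast that the transition state would be central holds: judged by how far the bond changes have come, the transition state is central. As to the form of the path, the forecast that the path would run in one stage holds: the path has a single stage.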